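The first structure is `[NH2+]=[C-]N=C=O`, with labels `[NH2+]=[C-:4][N:3]=[C:5]=O`. Read atom by atom, a nitrogen with two hydrogens and a formal positive charge is double-bonded to C4. C4 carries a formal negative charge and has two neighbours, that nitrogen and N3. N3 is drawn with a single bond to C4 and a double bond to C5. C5 in turn is double-bonded to an oxygen. N3, C5 and the oxygen make up an isocyanate group. Beside this molecule stands ethene, `C=C`, with labels `C=[CH2:8]`: two carbons joined by a double bond, one of them C8, and on C8 the hydrogen Ha. The charged nitrogen, the oxygen and the second carbon of ethene carry no label.

Labels run through the whole chain; which of several like atoms carries a label into the next step is our convention and no finding. From the first structure to the last, by the labels: C5-C8 and C5-Ha are there at the end and were not at the start; C8-Ha and C5-N3 were there at the start and are not at the end; C4-Ha forms and breaks again on the way.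

Which bonds change in the first step? In step 1 C4-Ha and C5-C8 form and C8-Ha breaks. In the reactants Ha sits on C8, and C5 has N3 and the oxygen as its neighbours. In the product Ha sits on C4, and C5 has C8 as a third neighbour.

What molecule does that give? One molecule, `C=CC(=O)/N=C/N`, with labels `C=[CH:8][C:5](=O)/[N:3]=[CH:4]/N`. C8 keeps its double bond to the unlabelled ethene carbon, and this vinyl group sits on C5. C5 keeps its double bond to oxygen and is a carbonyl carbon. C5-N3 drops to a single bond, as does the bond between C4 and the unlabelled nitrogen, and C4-N3 rises to a double bond. C4 bears Ha and an amino group. Neither formal charge of the reactant is left in the drawing, and the drawing holds no ring.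

What does the saddle point of the first step look like? The reacting atoms C4, N3, C5, C8 and Ha form a ring of five atoms there. The optimised structure has C4-Ha at 1.61 Å and C5-C8 at 1.93 Å and C8-Ha at 1.22 Å at the saddle point of step 1.

How much bond is there between these atoms at that point? By bond order is meant the Wiberg bond order in the IAO basis, by charge the IAO charge, at B3LYP-D3(BJ)/def2-SVP on the data set's geometries. For the bonds that form or break, the analysis gives C4-Ha with a bond order of 0.30 at the saddle point of step 1, C5-C8 with a bond order of 0.45 and C8-Ha with a bond order of 0.62. On either side of N3 it gives C4-N3 with a bond order of 1.46 and C5-N3 with a bond order of 1.40.

How high is the barrier of the first step? At B3LYP-D3/TZVP in the gas phase, all energies are electronic energies, without zero-point or thermal corrections; a barrier counts from the side before its step, each molecule optimised on its own. The energies are the RGD1 data set's own, at B3LYP-D3/TZVP; the set tied each saddle point to its reaction by a trained classifier and reports no path followed from any of them at a DFT level; bond orders and charges are ours, at B3LYP-D3(BJ)/def2-SVP on its geometries. The calculation finds a barrier of 21.7 kcal/mol for step 1. With it comes a reaction energy of -44.2 kcal/mol for step 1.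

Which bonds change in the second step? In step 2 C5-Ha forms and C4-Ha and C5-N3 break. In its reactant Ha sits on C4, and C5 is tied to N3 by a single bond. In the products Ha sits on C5, and C5 and N3 belong to two molecules.

What do these products look like? They are `C=CC=O`, with labels `C=[CH:8][CH:5]=O`, and `N#CN`, with labels `N[C:4]#[N:3]`. In the one, the vinyl group, the oxygen and Ha all sit on C5, which is the carbon of an aldehyde group. In the other, C4 is drawn with a triple bond to N3 and a single bond to the amino nitrogen. C4 there is a nitrile carbon with an amino group on it.

What does the saddle point of the second step look like? The reacting atoms C5, N3, C4 and Ha form a ring of four atoms. The computed geometry shows C5-Ha at 1.43 Å and C4-Ha at 1.41 Å and C5-N3 at 1.93 Å at the saddle point of step 2. Around Ha one finds C5-Ha with a bond order of 0.39 and C4-Ha with a bond order of 0.38. Around N3 one finds C5-N3 with a bond order of 0.41 and C4-N3 with a bond order of 2.08.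

How high is the barrier of the second step? The computed energies show a barrier of 89.3 kcal/mol for step 2. The step has a reaction energy of 27.5 kcal/mol for step 2. In the other direction stands a reverse barrier of 61.7 kcal/mol for step 2.

What may be said of the two steps laid end to end? We have joined these steps, which the data set holds as separate entries: one entry's product is the next entry's reactant, and its energies in the two entries agree within 0.05 kcal/mol. The numbers do not say that a molecule would take this road.

The first group of numbers is about the sides: what stands on either hand of the product of the first step, and where the chain of steps comes to rest. The way on from the product of step 1, 89.3 kcal/mol to get over step 2's saddle point, is higher than the way back, 65.9 kcal/mol to get over step 1's. The end of this chain lies 16.7 kcal/mol below the starting molecules.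

The second group is about the saddle points and how they stand within the chain of steps. Step 2's barrier, 89.3 kcal/mol, is counted from the product of step 1, which lies 44.2 kcal/mol below the starting molecules: so the saddle point of step 2 lies 45.1 kcal/mol above the starting molecules. Step 2 has the largest barrier, 89.3 kcal/mol, which is also the largest rise to any later saddle point: judged by electronic energy, it is the slowest step of this chain. No point of this chain lies higher than the saddle point of step 2, 45.1 kcal/mol above the starting molecules.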